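`CC(C)/[CH:4]=[S+:8]/[O-:7].C[C:3]#[CH:2]>>CC(C)[C@@H:4]1[S:8][O:7][CH:2]=[C:3]1C`

`CC(C)/[CH:4]=[S+:8]/[O-:7].FC(F)(F)[C:3]#[CH:2]>>CC(C)[C@H:4]1[S:8][O:7][CH:2]=[C:3]1C(F)(F)F`

The two reactions shown share their class: either one, taken from left to right as drawn, is a 1,3-dipolar cycloaddition of a sulfine (a thiocarbonyl oxide) to an alkyne.

The single change between the two drawings is the group on C3: the methyl member carries a methyl group there, the trifluoromethyl member a trifluoromethyl group. Each left-hand side holds two separate molecules. One is the sulfine, identical in both members: C4 bears an isopropyl group and is double-bonded to S8, and S8, with a positive formal charge, is bonded to O7, with a negative formal charge. The other is the alkyne, in which C3 is triple-bonded to the terminal carbon C2. Each right-hand side holds one molecule, a five-membered ring of C4, S8, O7, C2 and C3 with no formal charges. Two bonds form: C4-C3 and O7-C2. No pair of atoms bonded on the left is separated on the right. C4-S8, a double bond on the left, is a single bond on the right; C3-C2, a triple bond on the left, is a double bond on the right. The changed group sits directly on C3, an atom whose bonds change, on both sides: on an alkyne carbon at the left, on a ring carbon at the right.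

Reactants and products keep the structures optimised at B3LYP-D3(BJ)/def2-SVP, at whichever level their energy is computed; which member has the lower, that is the more negative, reaction energy is said only for differences above 1.0 kcal/mol; for both members the reaction energy is taken between the separate, relaxed molecules of the two sides, right-hand side less left-hand side; only the level changes; the reaction energies stay electronic and in the gas phase. The methyl member has a reaction energy of -64.0 kcal/mol at B3LYP-D3(BJ)/def2-SVP, the trifluoromethyl member one of -75.5 kcal/mol: the trifluoromethyl member is lower in reaction energy by 11.5 kcal/mol. The reaction energies at ωB97M-V/def2-TZVP are -50.9 kcal/mol (the methyl member) and -61.2 kcal/mol (the trifluoromethyl member), so that the trifluoromethyl member lies 10.3 kcal/mol lower. Subtracting the methyl member's reaction energy from the trifluoromethyl member's gives the energy of a formal exchange: the trifluoromethyl member's reaction forwards, the methyl member's backwards. The shifts from B3LYP-D3(BJ)/def2-SVP to ωB97M-V/def2-TZVP are +13.1 kcal/mol (the methyl member) and +14.3 kcal/mol (the trifluoromethyl member); the difference between the two changes by 1.2 kcal/mol, from -11.5 kcal/mol to -10.3 kcal/mol. In this class, where 566 pairs of 461 reactions are counted, the median sizes are 11.6 kcal/mol for the shift of a reaction energy and 0.6 kcal/mol for the change of a difference; in eight pairs out of ten the change stays at 1.8 kcal/mol or less; a lower member is named at B3LYP-D3(BJ)/def2-SVP in 435 pairs; at ωB97M-V/def2-TZVP that member stays lower in 374, gives way in none, and the call is too close in 61; that count includes this pair. Given a further pair from this class, take the difference as it stands at B3LYP-D3(BJ)/def2-SVP and use that value at ωB97M-V/def2-TZVP: eight pairs out of ten stay within 1.8 kcal/mol; of the 435 ranked pairs the ranking survives in 374; for a single reaction energy the median shift is 11.6 kcal/mol, two times the difference's 0.6 kcal/mol or more; the accuracy of either level is not what these counts test. The rule, applied to this pair, misses by 1.2 kcal/mol, within the 1.8 kcal/mol allowed; at B3LYP-D3(BJ)/def2-SVP as at ωB97M-V/def2-TZVP, the lower reaction energy belongs to the trifluoromethyl member.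

How often such an estimate holds was counted on some computed cases of the class; for further cases it may hold less often.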